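Here is the drawing I start from: `CC(C)(C)[C:8]1=[C:4](C(F)(F)F)[N:7](C)[C:1](=[O:2])[C:9]1=O>>CC(C)(C)[C:8](=[C:9]=O)/[C:4](C(F)(F)F)=[N:7]/C.[C-:1]#[O+:2]`. The forecaster thought of one atom on seeing it: the carbonyl carbon C1 would leave the ring as carbon monoxide. The step drawn here, read from left to right, is a loss of carbon monoxide from a pyrrole-2,3-dione to an imidoylketene.

I read the structures myself. The ring has five atoms: N7, C1, C9, C8 and C4. C1 bears O2, and C9 bears the other carbonyl oxygen. N7 carries a methyl group. C4 carries the trifluoromethyl group. C8 carries the tert-butyl group. C8 and C4 share the double bond of the ring. On the right, C1 and O2 stand alone as carbon monoxide. So N7-C1 breaks and C1-C9 breaks. Two bonds break, both on C1. N7-C4 rises to a double bond. C9-C8 rises to a double bond. C8-C4 drops to a single bond. C1-O2 rises to a triple bond. C9 ends as the central carbon of the ketene.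

Now the forecaster's reasoning. How would the two bonds share the work? The forecaster reasoned that they would not break in step. It argued that a bond between two carbonyl carbons should be intrinsically weak. It judged that N7-C1 should be firmer, as an amide bond with partial double bond character from the nitrogen lone pair. So C1-C9 should be far advanced at the transition state, and N7-C1 should be only mildly stretched.

What about the height? The forecaster reasoned that losing carbon monoxide from this ring would cost bond energy. It expected the ketene and the carbon monoxide triple bond to repay that cost only in part. It concluded that the products should lie above the reactant, and that this cost should carry into the barrier.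

Where would the transition state sit? The forecaster reasoned that an uphill step should pull it toward the products in the carbon-carbon coordinate. It expected the amide bond to stay largely intact, and it concluded that the two effects should meet in a central transition state.

Now the calculation, one item at a time. I take the carbon-nitrogen bond of the ring. The optimised structures have N7-C1 measuring 1.39 Å at the reactant end of the path and N7-C1 measuring 2.14 Å at the transition state. The forecast of 1.62 Å for N7-C1 was 0.52 Å too short.

Next, the carbon-carbon bond between the two carbonyls. Here the computed geometry has C1-C9 measuring 1.55 Å at the reactant end of the path and C1-C9 measuring 2.08 Å at the transition state. The forecast of 2.15 Å for C1-C9 was 0.07 Å too long, which counts as a hit.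

I move from distances to electrons. By bond order is meant the Wiberg bond order in the IAO basis, by charge the IAO charge, at B3LYP-D3(BJ)/def2-SVP. With that settled, I ask how far each bond has come. At the transition state I find a bond order of 0.26 for N7-C1 at the transition state and a bond order of 0.36 for C1-C9. The bonds of the remaining frame come next. There the calculation has a bond order of 1.70 for N7-C4, a bond order of 1.48 for C9-C8 and a bond order of 1.14 for C8-C4. The departing carbon has a charge of 0.38 e on C1 at the reactant end of the path and a charge of 0.24 e on C1 at the transition state. The ring nitrogen has a charge of -0.16 e on N7 at the reactant end of the path and a charge of -0.23 e on N7 at the transition state.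

I commit to the shape of the path now. The path runs in one stage. N7-C1 has covered 79% of the way to its product bond order at the transition state. C1-C9 has covered 59% of the way to its product bond order. The forecast that C1-C9 would break ahead of N7-C1 does not hold: N7-C1 is further along. The two breaking bonds have made 69% of their change in bond order on average. The blind forecast that the transition state would be central does not hold: this is a late transition state.

I leave the geometry and turn to the energy. The level is ωB97M-V/def2-TZVP//B3LYP-D3(BJ)/def2-SVP in the gas phase and the energies are given in electronic energy, unless something else is named; a barrier is counted from the minimum at the reactant end of the path. For the whole step the calculation gives a 26.6 kcal/mol reaction energy in electronic energy between the minima at the two ends of the path at ωB97M-V/def2-TZVP//B3LYP-D3(BJ)/def2-SVP in the gas phase. Then the climb itself. The computed path has a barrier of 47.9 kcal/mol in electronic energy above the minimum at the reactant end of the path at ωB97M-V/def2-TZVP//B3LYP-D3(BJ)/def2-SVP in the gas phase. The blind forecast of 33.0 kcal/mol for the barrier in electronic energy above the minimum at the reactant end of the path at ωB97M-V/def2-TZVP//B3LYP-D3(BJ)/def2-SVP in the gas phase was 14.9 kcal/mol too low.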